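`N#C[C:5]1=[C:7](C#N)[C@H:9]2[CH2:2][CH2:11][C@@H:1]1[CH:4]=[C:8]2c1ccc(Br)cc1`

Two cyano groups sit on C5 and C7, the two ends of one carbon-carbon double bond, and a bromophenyl group sits on C8, one end of a second double bond whose other end, C4, carries a hydrogen. Both double bonds run between the same two bridgehead carbons, C1 and C9, each of which carries one hydrogen, and a third link between those bridgeheads is the saturated pair of methylene carbons C2 and C11. So C9 has the cyano-bearing C7 and the aryl-bearing C8 as neighbours, while C1 has the cyano-bearing C5 and the hydrogen-bearing C4.

The reaction as drawn is `N#C[C:5]1=[C:7](C#N)[C@H:9]2[CH2:2][CH2:11][C@@H:1]1[CH:4]=[C:8]2c1ccc(Br)cc1>>N#C[c:5]1[c:7](C#N)[cH:9][c:8](-c2ccc(Br)cc2)[cH:4][cH:1]1.[CH2:2]=[CH2:11]`.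

Read across the arrow, the left side is one bicyclic diene with three two-carbon links between C1 and C9, and the right side holds two molecules: an aryl ring carrying both cyano groups and the bromophenyl group, and ethylene. Counting atoms shows which ring survives: C1, C5, C7, C9, C8 and C4 make a six-membered ring as drawn, and that ring becomes the aryl ring of the product. As drawn, this is a retro-Diels-Alder reaction. Two bonds break, C9-C2 and C1-C11, each joining a bridgehead to a methylene carbon. C2 and C11 stay bonded to each other and leave as ethylene, and C11-C2 rises to a double bond. The bridgeheads keep their hydrogens, so the new aryl ring has three hydrogens, on C1, C4 and C9. The two cyano groups stand on neighbouring ring carbons, C5 and C7, and C8 with its bromophenyl group is para to C5. The cyano groups and the bromophenyl ring keep all their own bonds.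

Each number in a solvent rests on single points at the gas-phase geometries, in electronic energy at B3LYP-D3(BJ)/def2-SVP, and is set against the gas phase; the barrier is counted from the minimum at the reactant end of the path; up to 0.5 kcal/mol counts as about the same. For this loss of ethylene the calculation gives a barrier of 30.9 kcal/mol in the gas phase. In the conductor-like model acetonitrile lowers the barrier by 1.0 kcal/mol and toluene lowers it by 0.5 kcal/mol: the second counts as about the same as in the gas phase. In SMD acetonitrile lowers the barrier by 0.2 kcal/mol and toluene raises it by 0.4 kcal/mol: both count as about the same as in the gas phase. Between the conductor-like model and SMD the barrier differs most for toluene: by 0.9 kcal/mol, SMD's being the higher. The charges are IAO charges. The labelled atoms are the bridgeheads C1 and C9, the methylene carbons C2 and C11, the cyano-bearing C5 and C7, and C4 and C8 of the second double bond as drawn; at them C9-C2 and C1-C11 break, C11-C2 rises to a double bond, C9-C7, C9-C8, C5-C1 and C1-C4 gain double-bond character, and C7-C5 and C4-C8, drawn double in the reactant, become bonds of the aryl ring. At the transition state the labelled atoms bear about as much charge, signs aside, as at the reactant end of the path. Of every 100 steps computed alike whose labelled atoms bear about as much charge, signs aside, at the transition state, acetonitrile in the conductor-like model lowers the barrier in 46, leaves it about the same in 36 and raises it in 18: this step is one of the 46 with the lower barrier; in SMD acetonitrile leaves this step's barrier about the same.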